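A sound answer begins with the bonds that form and break, and these are read from the step itself: `Clc1cccc(CNc2ccc([CH:4]=[O:2])nc2)c1.[RuH2:1]<-1<-2(<-[P](CC[NH:5]2CC[P]1(C)C)(C)C)<-[C-]#[O+]>>Clc1cccc(CNc2ccc([CH2:4][O-:2])nc2)c1.[RuH+:1]<-1<-2(<-[P](C)(CC[NH:5]1CC[P]2(C)C)C)<-[C-]#[O+]`. By the drawing, C4-H1 forms while Ru1-H1 breaks. The change drawn is a hydride transfer from ruthenium to a carbonyl carbon, which gives an ion pair. The two molecules lie together as one complex at the start. Both energies and geometries were obtained with OrbMol v2, which is a neural network potential. In the starting complex Ru1 carries carbon monoxide and an amine pincer with two dimethylphosphino arms. Beside H1, Ru1 carries a second hydride, and N5 of the pincer carries H5. C4 and O2 form an aldehyde on a pyridine ring, and the amino substituent on that ring ends in a chlorobenzyl group.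

The forecaster saw the structures, the type of step, the method and a remark on the start, but no number. The forecaster reasoned that H1 lay across from the other hydride on ruthenium, which left Ru1-H1 long and polarised and made H1 easy to deliver. It judged that the electron-rich metal and its phosphine arms added to this, while carbon monoxide only partly offset it. It rated the aldehyde a mixed acceptor, helped by the electron-poor pyridine ring but damped by the amino group, which pushed electron density back towards C4. It expected the main assistance from N5-H5, which would hydrogen-bond to O2 at the start and more strongly as negative charge built, although no proton moved. It reasoned that the methyl groups on phosphorus left the approach open, and it judged the barrier low but not negligible, as the start was a bound minimum and charge still had to separate in the gas phase. It expected the ion pair near or somewhat above the start, and it placed the saddle point around the middle of the transfer, slightly early, with C4-H1 still long and Ru1-H1 only a little stretched.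

OrbMol v2 approximates ωB97M-V/def2-TZVPD; a small network taught at this level on like steps corrected its electronic energies. Zero-point energy is not part of the electronic energies, while a hydrogen moves in this step. The measure is gas-phase electronic energy, from the starting form. The calculation gave a climb of 4.1 kcal/mol to the saddle point. The start is one located arrangement of the partners, in one conformer, which need not be the lowest. The end lies at -0.4 kcal/mol against the start, which counts as level. The forecast of 7.0 kcal/mol for the barrier proved 2.9 kcal/mol too high.

How far has the hydride travelled at the top of the climb? C4-H1 is 1.63 Å at the saddle point, and the guess for C4-H1 at the saddle, 1.70 Å, lay 0.07 Å too long. Ru1-H1 is 1.75 Å at the saddle point, and the guess for Ru1-H1 at the transition state, 1.87 Å, lay 0.12 Å too long. At the saddle point the angle Ru1-H1-C4 comes to 143°.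

What part does the amine take? At the saddle point O2···H5 stands at 1.88 Å, and N5-H5 is 1.03 Å at the saddle. The angle N5-H5-O2 is 151° at the saddle point, and Ru1-N5 reads 2.18 Å at the saddle point. At the transition state O2-C4 stands at 1.25 Å.

What holds the partners together afterwards? The step ends at an ion pair, in which O2 is held by H5 on N5, and at the end H1 still bridges to Ru1, although the drawing gives no bond. No bond lengths are given for the start and the end, as too few were checked.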